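In `C/[N:5]=[CH:1]\C.C=[CH:8][CH2:6][NH2:4]>>[NH:4]=[CH2:6].C=[CH:8][CH:1](C)[NH:5]C`, the bonds to be made are C8-C1 and H4-N5, and the bonds to be broken are C6-C8 and N4-H4. A class means here the same pattern of bonds that form, break or change their order, between the same elements; its members are steps of two public data sets, computed anew. One reactant, `C/[CH:1]=[N:5]\C`, is an imine: C1 carries a methyl group and one hydrogen and is doubly bonded to N5, and N5 carries a methyl group of its own and no hydrogen. The other reactant, `C=[CH:8][CH2:6][NH2:4]`, is allylamine, a primary amine: N4 bears two hydrogens, H4 among them, and is singly bonded to the methylene carbon C6. C6 is bonded to C8, the inner carbon of a vinyl group; C8 bears one hydrogen and is doubly bonded to a terminal methylene carbon. As drawn, the two molecules share no bond. C8 parts from C6 and attaches to C1, and its vinyl group stays intact. H4 parts from N4 and attaches to N5. C1-N5 drops to a single bond, and C6-N4 rises to a double bond. At the saddle point the reacting atoms form a ring of six atoms, which runs C1, C8, C6, N4, H4, N5. Two molecules result. One is methanimine, `[CH2:6]=[NH:4]`, in which N4 now bears one hydrogen and C6 two. The other, `C=[CH:8][CH:1](C)[NH:5]C`, is a secondary amine: C1 now bears the vinyl group, its methyl group, its hydrogen and N5, and N5 now bears the former H4 and its methyl group.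

On geometries from B3LYP-D3(BJ)/def2-SVP throughout: electronic energies in the gas phase, with barriers from the separated molecules. 63.0 kcal/mol at B3LYP/def2-SVP, 56.0 kcal/mol at B3LYP-D3(BJ)/def2-SVP: this step's barrier moves by -7.0 kcal/mol between the two. Over 88 steps of the class, computed alike, that change has a median of -7.2 kcal/mol; its middle eight tenths run from -8.4 kcal/mol to -5.7 kcal/mol: this step lies inside that span. The barrier at B3LYP/def2-SVP with the class's median added came within 1.5 kcal/mol of the barrier at B3LYP-D3(BJ)/def2-SVP in eight of ten or more of these steps: allow for as much on a next step of the class. For this step the sum is 55.8 kcal/mol and the barrier at B3LYP-D3(BJ)/def2-SVP 56.0 kcal/mol: 0.2 kcal/mol apart, within the allowance; taken as it is, the barrier at B3LYP/def2-SVP misses that at B3LYP-D3(BJ)/def2-SVP by 7.0 kcal/mol; this step is itself among the 88 steps counted.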